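The bonds to be made and broken can be read, label by label, from the drawing: `FC(F)(F)[C:4]([CH:1]=[C:10]=[O:9])=[O:6].Fc1ccc([C:5]#[CH:2])cc1>>Fc1ccc(-[c:5]2[c:10](=[O:9])[cH:1][c:4](C(F)(F)F)[o:6][cH:2]2)cc1`.

The step drawn here, read from left to right, is a [4+2] cycloaddition of an alpha-oxoketene with an alkyne to a 4H-pyran-4-one.

Two bonds have to be made, O6-C2 and C10-C5, and no atom leaves its partner. The oxoketene is an open chain. Its ketone carbon C4 carries the trifluoromethyl group and the carbonyl oxygen O6. C4 is joined to C1, a carbon with one hydrogen, and C1 is joined to the ketene carbon C10, which carries O9. The alkyne is a terminal one: C2 bears a hydrogen, and C5 bears a benzene ring with a fluorine opposite the alkyne.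

O6 of the oxoketene bonds to the hydrogen-bearing alkyne carbon C2, and the ketene carbon C10 bonds to the aryl-bearing carbon C5. The product ring has six atoms, running O6, C2, C5, C10, C1, C4 and back to O6. Within the chain, O6-C4 drops to a single bond, C4-C1 rises to a double bond, and C1-C10 drops to a single bond. The alkyne link C2-C5 drops to a double bond. In the product, the fluorophenyl group on C5 stands next to the carbonyl carbon C10, and the trifluoromethyl group on C4 stands next to the ring oxygen O6. C2, with its hydrogen, lies between O6 and C5.

A barrier is counted from the separated molecules; nothing was optimised in a solvent model: the gas-phase geometries are kept, and the energy in such a model is computed on them as they are; the barriers told here are electronic energies, all at B3LYP-D3(BJ)/def2-SVP. In the gas phase this step's barrier is 16.0 kcal/mol; in a conductor-like polarizable continuum model of acetonitrile it is 19.0 kcal/mol; the shift with the change of medium is +3.0 kcal/mol. Taking the 277 counted steps of the class together, the same change of medium shifts the barrier by +2.6 kcal/mol in the median, and by +1.4 kcal/mol to +3.3 kcal/mol in eight of ten; this step belongs to those counted and lies within that span. For a further step that belongs to this class, its barrier in the gas phase plus 2.6 kcal/mol stands for the one in the conductor-like model of acetonitrile, plus or minus 1.2 kcal/mol, the span's greatest distance from the median; the margin tells how well the one medium's barrier can stand in for the other's, nothing on the continuum model's accuracy. Carried out on this step, the rule gives 16.0 kcal/mol plus 2.6 kcal/mol, that is 18.6 kcal/mol; the calculation in the conductor-like model of acetonitrile gives 19.0 kcal/mol, and that leaves 0.4 kcal/mol, inside the margin; without the 2.6 kcal/mol of the rule the gap is 3.0 kcal/mol. This step's gas-phase barrier is better taken from ωB97M-V/def2-TZVP, which on the same geometries gives 23.7 kcal/mol.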